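Reading the drawing before anything else. The diazo ester is `COC(=O)[C:8](C)=[N+:3]=[N-:1]`: C8 carries a methyl group and a methyl ester group, N3 is the central nitrogen, and N1 is the terminal nitrogen with nothing on it. The alkyne is `CCOC[C:4]#[CH:2]`: C2 is the terminal carbon with its one hydrogen, and C4 carries a methylene group that leads through oxygen to an ethyl group. Each reacting end of the diazo ester has a choice of two alkyne carbons, one substituted and one bare.

That gives two pairings. The substituted carbon at nitrogen path is drawn as `COC(=O)[C:8](C)=[N+:3]=[N-:1].CCOC[C:4]#[CH:2]>>CCOC[C:4]1=[CH:2][C@:8](C)(C(=O)OC)[N:3]=[N:1]1`. Here C8-C2 forms and N1-C4 forms. The substituted carbon at carbon path is drawn as `COC(=O)[C:8](C)=[N+:3]=[N-:1].CCOC[C:4]#[CH:2]>>CCOC[C:4]1=[CH:2][N:1]=[N:3][C@:8]1(C)C(=O)OC`. Here C8-C4 forms and N1-C2 forms. Each way, C8-N3 drops to a single bond and the triple bond between C2 and C4 becomes a double bond. Either product holds a ring of five atoms, with C8 as its one saturated ring carbon, still carrying the methyl and ester groups.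

What should happen, going by the structures alone? The forecaster reasoned that C8 would be the nucleophilic end of the diazo unit. It reasoned that N1 would be the electrophilic end. The forecaster thought that the alkyne would be only weakly polarized. It expected the larger lobe of the empty orbital to sit on C2. The forecaster reasoned that matching these ends would favour C8 bonding to C2 and N1 bonding to C4. It argued that C8 with its two groups would have an easier approach to the bare C2 than to C4 with its ether chain. The forecaster expected that the substituted carbon at nitrogen path would have the lower barrier.

The level is ωB97M-V/def2-TZVP//B3LYP-D3(BJ)/def2-SVP in the gas phase, the energies are given in electronic energy and a barrier is counted from the separated molecules, unless something else is named. Now the barriers: the blind forecast that the substituted carbon at nitrogen path would have the lower barrier does not hold: the barrier in electronic energy above the separated molecules at ωB97M-V/def2-TZVP//B3LYP-D3(BJ)/def2-SVP in the gas phase on the substituted carbon at carbon path, 17.7 kcal/mol, and that on the substituted carbon at nitrogen path, 17.5 kcal/mol, are about the same. As a gap, the barrier in electronic energy above the separated molecules at ωB97M-V/def2-TZVP//B3LYP-D3(BJ)/def2-SVP in the gas phase of the substituted carbon at nitrogen path and that of the substituted carbon at carbon path lie 0.2 kcal/mol apart, which counts as about the same. The substituted carbon at nitrogen path and the substituted carbon at carbon path lie too close to name a winner.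

Next, the structures behind those barriers. The bond orders are of Wiberg's kind, in the IAO basis and the charges are IAO charges, at B3LYP-D3(BJ)/def2-SVP. The transition state is early in both paths. Both transition states are s-trans, with the carbonyl oxygen of the ester on C8 on the side of its bond to C8 away from C8-N3, and on each path the reacting atoms form a ring of five atoms.

Start with the pairing of C8 and C2: the optimised structure has lengths of 2.20 Å for C8-C2 and 2.29 Å for N1-C4 at the transition state of the substituted carbon at nitrogen path. The other pairing comes to lengths of 2.30 Å for C8-C4 and 2.17 Å for N1-C2 at the transition state of the substituted carbon at carbon path. At the transition state of the substituted carbon at carbon path, N1-C2 and C8-C4 are about equally far along.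

Now the charges. At the diazo carbon, the charge on C8 at the transition state of the substituted carbon at carbon path, -0.02 e, and that at the transition state of the substituted carbon at nitrogen path, 0.00 e, are about the same. For the other reacting atoms, the calculation has -0.23 e on C2 at the transition state of the substituted carbon at carbon path, -0.08 e on C4 and -0.06 e on N1. The matching atoms across the fork carry -0.24 e on C2 at the transition state of the substituted carbon at nitrogen path, -0.07 e on C4 and -0.08 e on N1.

The two ring products are `CCOCC1=C[C@](C)(C(=O)OC)N=N1` and `CCOCC1=CN=N[C@]1(C)C(=O)OC`. The reaction energy in electronic energy between the separate, relaxed molecules of the two sides at ωB97M-V/def2-TZVP//B3LYP-D3(BJ)/def2-SVP in the gas phase on the substituted carbon at nitrogen path, -49.4 kcal/mol, is higher than that on the substituted carbon at carbon path, -51.0 kcal/mol. Final item for these notes, the barriers from the geometry optimisation itself: the barrier in electronic energy above the separated molecules at B3LYP-D3(BJ)/def2-SVP in the gas phase on the substituted carbon at carbon path, 12.7 kcal/mol, and that on the substituted carbon at nitrogen path, 13.5 kcal/mol, are about the same.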